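Which bonds change in the step below, and what barrier does the calculation give for it? In `COC[C@:6]1(C)[CH:9]=[CH:1][CH2:4][S:8]1(=O)=O>>COC/[C:6](C)=[CH:9]\[CH:1]=[CH2:4].O=[S:8]=O`, C6 carries a methyl group and a methoxymethyl group, C4 is a methylene carbon with two hydrogens, and S8, which lies between them, carries two oxo oxygens. As drawn, from left to right, this step is a cheletropic loss of sulfur dioxide from a 3-sulfolene to a diene. The reactant is a five-membered ring of C6, C9, C1, C4 and S8. C6 is a quaternary carbon and a stereocentre: its four neighbours are S8, C9, the methyl carbon and the methylene carbon of the methoxymethyl group. The ether oxygen of that group stands outside the ring, and none of its bonds changes. C9 and C1 each bear one hydrogen and are joined by the double bond of the ring. S8 is a sulfone sulfur, bonded to C6, C4 and its two oxygens. The two carbons on sulfur differ as drawn: C6 bears two carbon substituents outside the ring and no hydrogen, while C4 bears two hydrogens and no such substituent. Two bonds break, C6-S8 and C4-S8, and S8 departs with its two oxygens as sulfur dioxide, `O=S=O`. No bond forms between atoms that were apart in the reactant. C6-C9 rises to a double bond, C1-C4 rises to a double bond, and C9-C1 drops to a single bond. The product `[CH2:4]=[CH:1]/[CH:9]=[C:6](/C)COC` is an open-chain diene with a methylene end at C4, and C6 is a stereocentre no longer. As drawn, the methoxymethyl group stands cis to C1 across the new double bond at C6.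

Counted from the reactant at its lowest located minimum: electronic energies, gas phase, geometries from B3LYP-D3(BJ)/def2-SVP throughout. At B3LYP-D3(BJ)/def2-SVP this step's barrier is 25.5 kcal/mol, at ωB97M-V/def2-TZVP 39.2 kcal/mol: a move by +13.7 kcal/mol. Of its class 477 steps are computed alike: for them that move has a median of +14.2 kcal/mol, and eight of ten lie between +13.2 kcal/mol and +15.4 kcal/mol: this step lies inside that span. A next step of this class computed alike: its barrier at B3LYP-D3(BJ)/def2-SVP plus the class's median, give or take 1.2 kcal/mol, is what to expect at ωB97M-V/def2-TZVP: it held in eight of ten or more of these steps. For this step too the sum came within the allowance: 39.7 kcal/mol, 0.5 kcal/mol from its barrier at ωB97M-V/def2-TZVP.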